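`CC(C)(C)c1cc[c:2]([C:6](=[O:1])[NH:7][c:3]2cc3c(cc2C#N)CCCCC3)[cH:4]c1`

We start at C6-N7, the bond that joins the carbonyl carbon to the amide nitrogen, and we put the whole molecule on the board: `CC(C)(C)c1cc[c:2]([C:6](=[O:1])[NH:7][c:3]2cc3c(cc2C#N)CCCCC3)[cH:4]c1`. What happens here is a rotation around the bond from carbon to nitrogen in an N-aryl amide. On the C6 side we have O1 and C2, the latter a member of a benzene ring that carries a tert-butyl group at its far end. On the N7 side we have H7 and C3, the latter a member of a second benzene ring, with a nitrile on the carbon beside C3 and a saturated ring fused along the opposite edge. Both energies and geometries were obtained with OrbMol v2 (a neural network potential). The drawing leaves us several questions. Which neighbour of N7 faces O1 at each stage? How far does the axis bond stretch during the turn? Does N7 keep its three bonds in one plane? Do the two benzene rings stay still while the amide turns? And how large is the barrier? The potential approximates ωB97M-V/def2-TZVPD. We take the torsions first. The side of O1 is held by C3 before the turn and by H7 after the turn. At the saddle point the torsion angle O1-C6-N7-H7 comes to 72°; it is about 175° before the turn and about 10° after the turn. The dihedral angle O1-C6-N7-C3 is about -5° before the turn, -65° at the transition state and about -165° after the turn. At the saddle point C3 and H7 straddle the carbonyl plane and lean toward O1. Now we read the bonds at the carbonyl carbon. At the transition state C6-N7 measures 1.45 Å; it is 1.38 Å before the turn and 1.38 Å after the turn. At the saddle point C6-O1 reads 1.20 Å; it is 1.21 Å before the turn and 1.21 Å after the turn. At the transition state C6-C2 reads 1.48 Å; it is 1.50 Å before the turn and 1.50 Å after the turn. Next we look at the nitrogen. The total of the bond angles around N7 goes from 360° before the turn to about 345° in the transition state and to 360° after the turn. Then we move outward to the rings. The group joined through C2-C6 turns as well, and a turn about N7-C3 comes with the motion. The tilt about C2-C6, counted from flat, is about 25° before the turn, about 5° at the saddle point and about 40° after the turn. Now we come to the energies. The zero is the starting form, with gas-phase electronic energy. The path crosses a 13.5 kcal/mol barrier. The path began from a single initial conformer. The second minimum sits 3.1 kcal/mol above the first, and we read a barrier of 10.4 kcal/mol for the way back. Just one of the two ways over the top was calculated.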